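How close can a forecast of this step come when it rests on the structures alone?

Let us take that slowly, and begin with what the forecaster had in front of it. It could see the drawn structures and the list of bonds that change, and it could see none of the calculation's numbers. The step it looked at is this one: `[Cl:6][c:4]1nc(SCc2nc3ccccc3o2)nc(C)c1.C[S-:8]>>c1ccc2c(c1)nc(o2)CSc1n[c:4](cc(C)n1)[S:8]C.[Cl-:6]`. The substrate has a six-membered ring with two nitrogens. That ring also bears a methyl group and a thioether arm that ends in a benzoxazole. In the substrate, C4 bears Cl6. The methanethiolate has its negative charge on S8. Between the two sides, C4-S8 forms and C4-Cl6 breaks. In kind, the step is an attack by an anion on an aromatic carbon that carries a halogen.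

Now follow the forecaster's thinking. The forecaster reasoned that the ring nitrogens would take up the negative charge. It thought that the ring should be strongly activated. The forecaster assumed a single displacement or at most a very shallow adduct. It reasoned that the transition state should come fairly early. It expected the sulfur distance to be clearly longer than its value in the product. The chlorine bond should stretch only moderately.

The barrier was a separate question for the forecaster. The forecaster reasoned that lost binding of the anion to the substrate should make up part of the barrier. It reasoned that localising the charge and breaking the ring's aromatic character should cost energy as well. It thought that the barrier would not vanish because thiolate charge would be less basic than oxygen-centred charge.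

Now set that beside the calculation. Both energies and geometries were obtained with OrbMol v2, which is a neural network potential. Numbers mean gas-phase free energy (Grimme's treatment of low modes, 298 K, 1 atm), counted from the partners' complex.

How high is the barrier, then? The step comes with a 5.1 kcal/mol barrier. The blind guess of 11.0 kcal/mol for the barrier was 5.9 kcal/mol too high. For the step as a whole, the calculation holds a -39.8 kcal/mol reaction energy from one end of the path to the other, where the products remain together as one complex. Only one starting conformer and arrangement of the partners was followed.

Then come the bonds, one at a time. GFN2-xTB yielded both the charges and the Wiberg bond orders. The contact between carbon and sulfur comes up for inspection here, with C4-S8 of length 1.75 Å at the product end. Beside it stand a bond order of 0.28 for C4-S8 at the saddle and C4-S8 measuring 2.64 Å at the transition state. The guess of 2.20 Å for C4-S8 ended up 0.44 Å too short.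

The bond to chlorine remains, and the computed structures give C4-Cl6 measuring 1.74 Å in the path's first minimum. Set next to it are a bond order of 0.94 for C4-Cl6 at the saddle point and C4-Cl6 measuring 1.75 Å at the saddle. The forecast of 1.93 Å for C4-Cl6 proved 0.18 Å too long. The potential imitates ωB97M-V/def2-TZVPD. To match DFT on similar steps, the energy of the saddle point was lowered by three tenths of a kcal/mol.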